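In the step `CN=[C:7]=[N:1]C.Fc1ccc([C:3](=[O:6])[OH:5])cc1>>C/N=[C:7](/[NH:1]C)[O:6][C:3](c1ccc(F)cc1)=[O:5]`, which bonds are new on the product side, which are gone, and what sits at the reacting atoms? On the left stands the carbodiimide `CN=[C:7]=[N:1]C`: its central carbon C7 carries no hydrogen and is double-bonded to N1 and to a second nitrogen, and each of these nitrogens bears one methyl group. Beside it stands the carboxylic acid `[O:6]=[C:3]([OH:5])c1ccc(F)cc1`: the carboxyl carbon C3 is double-bonded to O6 and single-bonded to O5, O5 carries the hydrogen H5, and the remaining bond of C3 goes to a benzene ring with fluorine on the ring carbon opposite. On the right stands one molecule, `C/N=[C:7](/[NH:1]C)[O:6][C:3](=[O:5])c1ccc(F)cc1`. As drawn, from left to right, this step is an addition of a carboxylic acid to a carbodiimide over a ring of six, giving the O-acylisourea. Two bonds form, N1-H5 and C7-O6, and one breaks, O5-H5. H5 passes from O5 to N1, and O6 becomes the link between C7 and C3. N1-C7 drops to a single bond. O6-C3 drops to a single bond, and C3-O5 rises to a double bond, with O5 as the carbonyl oxygen of the product. On the product side, N1 bears the former H5, its methyl group and C7. C7 is bonded to N1, to O6 and, by a double bond, to the nitrogen with the second methyl group. C3 bears O5, O6 and the fluorinated ring. Both reactants and the product are drawn without formal charges. The comparison is of electronic energies in the gas phase; both levels are run on one set of geometries, from B3LYP-D3(BJ)/def2-SVP; a reaction energy is the difference between the separate, relaxed molecules of the two sides. This step's reaction energy reads -21.0 kcal/mol at B3LYP-D3(BJ)/def2-SVP and -14.8 kcal/mol at B3LYP-D3(BJ)/def2-TZVP: the reaction energy shifts by +6.2 kcal/mol. For this class (49 counted steps), the shift has a median of +6.5 kcal/mol, eight of ten from +6.1 kcal/mol to +7.3 kcal/mol; among those counted, this step lies inside that span. Given a further step of the class, its reaction energy at B3LYP-D3(BJ)/def2-SVP plus 6.5 kcal/mol stands for the one at B3LYP-D3(BJ)/def2-TZVP, usually to within 0.8 kcal/mol, that span's farthest reach from its median; the margin tells how well the one level can stand in for the other in this class, not how accurate either is. This step by the rule: -21.0 kcal/mol plus 6.5 kcal/mol comes to -14.5 kcal/mol, where B3LYP-D3(BJ)/def2-TZVP gives -14.8 kcal/mol; the two values lie 0.3 kcal/mol apart, inside the margin.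

How often such an estimate holds was counted on some computed cases of the class; for further cases it may hold less often.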